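What sits on the atoms that react? The step as drawn is `CO[C:6]([CH:8]=[CH2:5])=[CH2:7].O=C1C=CC(=O)[CH:1]=[C:3]1Cl>>CO[C:6]1=[CH:8][CH2:5][C@@:3]2(Cl)C(=O)C=CC(=O)[C@H:1]2[CH2:7]1`. On the left, C6 carries a methoxy group; C6 is bonded to the methylene end C7 and to C8, and C8 is double-bonded to the other methylene end, C5. In the partner, C3 carries a chlorine atom and C1 a hydrogen, and each of these two carbons is bonded to a carbonyl carbon of the ring. As drawn, from left to right, this step is a Diels-Alder reaction. Two bonds form, C5-C3 and C7-C1, and the product holds a new ring of six atoms. C3-C1 drops to a single bond, C5-C8 drops to a single bond, C6-C7 drops to a single bond, and C8-C6 rises to a double bond, with the methoxy group on C6.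

What does any number for this step stand on? The saddle point and the minima on both sides were optimised at B3LYP-D3(BJ)/def2-SVP, and every other level in this account is a single point on those structures. At that saddle point the reacting atoms form a ring of six atoms, and the arrangement is exo. Two questions are open. How high is the barrier at each level? And how far does the number differ from level to level? Throughout, energies are given in electronic energy at B3LYP-D3(BJ)/def2-SVP in the gas phase, unless something else is named, and a barrier is counted from the separated molecules.

A careful reader takes the differences from the geometry's own level to the others, and the values after them. What does a change of basis set alone do to the number? Going from B3LYP-D3(BJ)/def2-SVP to B3LYP-D3(BJ)/6-31G(d)//B3LYP-D3(BJ)/def2-SVP, in electronic energy in the gas phase, moves the barrier, counted from the separated molecules, by 0.6 kcal/mol, which counts as about the same. And another functional on that new basis set? Going from B3LYP-D3(BJ)/def2-SVP to M06-2X/6-31G(d)//B3LYP-D3(BJ)/def2-SVP, in electronic energy in the gas phase, raises the barrier, counted from the separated molecules, by 3.5 kcal/mol. A third functional comes in with two basis sets, and each has to be checked on its own. What does the first of them do? Going from B3LYP-D3(BJ)/def2-SVP to ωB97X-D/6-311+G(d,p)//B3LYP-D3(BJ)/def2-SVP, in electronic energy in the gas phase, raises the barrier, counted from the separated molecules, by 5.2 kcal/mol. And the second? Going from B3LYP-D3(BJ)/def2-SVP to ωB97X-D/def2-SVP//B3LYP-D3(BJ)/def2-SVP, in electronic energy in the gas phase, raises the barrier, counted from the separated molecules, by 4.0 kcal/mol.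

A shift is a difference, and a sceptic wants the values as well, in the same order of levels. The reference for every shift is a barrier of 10.6 kcal/mol in electronic energy above the separated molecules at B3LYP-D3(BJ)/def2-SVP in the gas phase. Beside it stands a barrier of 10.0 kcal/mol in electronic energy above the separated molecules at B3LYP-D3(BJ)/6-31G(d)//B3LYP-D3(BJ)/def2-SVP in the gas phase. Next in line comes a barrier of 14.1 kcal/mol in electronic energy above the separated molecules at M06-2X/6-31G(d)//B3LYP-D3(BJ)/def2-SVP in the gas phase. The single point after that yields a barrier of 15.8 kcal/mol in electronic energy above the separated molecules at ωB97X-D/6-311+G(d,p)//B3LYP-D3(BJ)/def2-SVP in the gas phase. The remaining one yields a barrier of 14.6 kcal/mol in electronic energy above the separated molecules at ωB97X-D/def2-SVP//B3LYP-D3(BJ)/def2-SVP in the gas phase.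

One thing is still missing, and the saddle point plays no part in it: where does the product stand against the two reactants? The same levels answer in the same order. The geometry's own level comes with a reaction energy in electronic energy between the separate, relaxed molecules of the two sides at B3LYP-D3(BJ)/def2-SVP in the gas phase that comes to -44.9 kcal/mol. Beside it stands a reaction energy in electronic energy between the separate, relaxed molecules of the two sides at B3LYP-D3(BJ)/6-31G(d)//B3LYP-D3(BJ)/def2-SVP in the gas phase that comes to -43.8 kcal/mol. Next in line comes a reaction energy in electronic energy between the separate, relaxed molecules of the two sides at M06-2X/6-31G(d)//B3LYP-D3(BJ)/def2-SVP in the gas phase that comes to -49.4 kcal/mol. The single point after that yields a reaction energy in electronic energy between the separate, relaxed molecules of the two sides at ωB97X-D/6-311+G(d,p)//B3LYP-D3(BJ)/def2-SVP in the gas phase that comes to -47.4 kcal/mol. The remaining one yields a reaction energy in electronic energy between the separate, relaxed molecules of the two sides at ωB97X-D/def2-SVP//B3LYP-D3(BJ)/def2-SVP in the gas phase that comes to -52.7 kcal/mol.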